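Look at what hangs on the reacting atoms in `Fc1ccc([C:4]#[N+:5][O-:8])cc1.Cl[C:7]#[CH:9]>>Fc1ccc(-[c:4]2[n:5][o:8][cH:9][c:7]2Cl)cc1`: C4 carries a phenyl ring with fluorine at the para position, C7 carries chlorine, and C9 carries hydrogen. As drawn, from left to right, this step is a 1,3-dipolar cycloaddition of a nitrile oxide to an alkyne. On the left stand two molecules. The nitrile oxide has a chain of three atoms, C4, N5 and O8, with a triple bond between C4 and N5, a plus charge on N5 and a minus charge on O8. The alkyne is chloroacetylene, two carbons, C7 and C9, joined by a triple bond. On the right stands one molecule, an isoxazole, whose five-membered ring runs from C4 through N5, O8, C9 and C7 back to C4. Two bonds are new there: C4-C7 joins the nitrile oxide carbon to the alkyne carbon with the chlorine, and O8-C9 joins the oxygen to the alkyne carbon with the hydrogen. No bond is drawn as broken; C4-N5 and C7-C9 are triple bonds on the left and ring bonds on the right. C4 ends up with three neighbours, the phenyl carbon, N5 and C7, and O8 with two, N5 and C9. The product is drawn neutral, with the formal charges of N5 and O8 gone. Both levels are run on one set of geometries, from B3LYP-D3(BJ)/def2-SVP; a reaction energy is the difference between the separate, relaxed molecules of the two sides; the energies are electronic, in the gas phase. The reaction energy of this step is -76.8 kcal/mol at B3LYP/def2-SVP, -83.2 kcal/mol at B3LYP-D3(BJ)/def2-SVP; that is a shift of -6.4 kcal/mol. In this class, with 231 steps counted, shifts run from -8.5 kcal/mol to -5.4 kcal/mol in eight cases of ten, with a median of -7.0 kcal/mol; this step, one of those counted, lies inside that span. For a further step in this class, the reaction energy at B3LYP-D3(BJ)/def2-SVP is estimated as the one at B3LYP/def2-SVP less 7.0 kcal/mol, allowing 1.6 kcal/mol (how far the span above reaches from its median); it is the shift's spread that the margin measures: how near either level comes to the true value is another matter. Applied to this step, the rule turns -76.8 kcal/mol into -83.8 kcal/mol (less 7.0 kcal/mol); the value computed at B3LYP-D3(BJ)/def2-SVP is -83.2 kcal/mol; 0.6 kcal/mol apart, inside the margin.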